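`C/[CH:6]=[CH:5]/[CH2:9][CH2:4]/[CH:8]=[CH:7]/c1ccoc1`

Reading the groups off the drawing: a methyl group sits on C6 and a furan ring sits on C7, and these two carbons are the outer ends of an open stretch of six carbons, running C6, C5, C9, C4, C8, C7. The furan is a five-membered ring with one oxygen, attached through a ring carbon that has no bond to that oxygen. C5 and C8 each carry one hydrogen and no other group. C9 and C4 are the two methylene carbons in the middle of the stretch. The reactant is `C/[CH:6]=[CH:5]/[CH2:9][CH2:4]/[CH:8]=[CH:7]/c1ccoc1`: outside the furan it has two double bonds, both drawn trans, with the methylene pair between them.

The whole change, with labels, is `C/[CH:6]=[CH:5]/[CH2:9][CH2:4]/[CH:8]=[CH:7]/c1ccoc1>>C[C@@H:6]([CH:5]=[CH2:9])[C@H:7](c1ccoc1)[CH:8]=[CH2:4]`. C6-C7 forms and C9-C4 breaks in the same step. C6-C5 drops to a single bond and C8-C7 drops to a single bond. C5-C9 rises to a double bond and C4-C8 rises to a double bond. At the transition state the six reacting atoms make a boat-shaped ring.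

The product is `[CH2:9]=[CH:5][C@H:6](C)[C@@H:7]([CH:8]=[CH2:4])c1ccoc1`. Its six carbons again form an open chain, now in the order C9, C5, C6, C7, C8, C4, with a double bond at each end. C9 and C4 are now terminal methylene carbons, each closing a vinyl group: C5 and C9 on C6, C8 and C4 on C7. The methyl group stays on C6 and the furan stays on C7, so these two groups now sit on neighbouring carbons. C6 and C7 each carry four different groups, and the product is drawn with a defined configuration at both. None of the furan atoms is among the six reacting atoms, and the ring is drawn the same on both sides.

For this reaction's class there is a card, counted over 34 reactions that we computed ourselves; as drawn, each is a Cope rearrangement, and each has a path that joins its two ends; all of them are computed here along the path that passes through a boat-shaped saddle point, and start from a 1,6-disubstituted 1,5-diene. The level is ωB97M-V/def2-TZVP//B3LYP-D3(BJ)/def2-SVP in the gas phase, the energies are electronic, and a barrier counts from the minimum at the reactant end of the path. The card's median barrier is 47.8 kcal/mol, and eight of ten of its barriers lie between 45.8 kcal/mol and 49.7 kcal/mol. With each member left out in turn, the median of the others misses its barrier by 1.5 kcal/mol on the mean and comes within two kcal/mol for 68% of them. Made without this reaction, the estimate is 47.6 kcal/mol. Its calculated barrier is 48.2 kcal/mol. This barrier lies inside the span in which eight of ten of the card's barriers lie. At 0.6 kcal/mol too low, the estimate's miss is smaller than the card's mean error of 1.5 kcal/mol. At the saddle point, for C6-C7 the card's middle eight tenths run from 2.28 Å to 2.35 Å, the card's estimate is 2.31 Å, the calculated length 2.34 Å; for C9-C4 the card's middle eight tenths run from 2.31 Å to 2.44 Å, the card's estimate is 2.37 Å, the calculated length 2.43 Å. Judged by how far the bond changes have come, the transition state is central.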